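The reactant `CC(C)C[S@@:9](=[O:5])[S:6][CH2:3]c1ccccc1` carries an isobutyl group and the oxygen O5 on the sulfur S9. A second sulfur, S6, links S9 to C3, a carbon that holds a phenyl ring and the hydrogen H3. H3 and O5 stand at the two ends of the chain H3, C3, S6, S9, O5. Drawn in full, the reaction is `CC(C)C[S@@:9](=[O:5])[S:6][CH2:3]c1ccccc1>>CC(C)C[S:9][OH:5].c1ccc([CH:3]=[S:6])cc1`. The step drawn here, read from left to right, is a syn elimination of a thiosulfinate over five centres, giving a thiocarbonyl compound and a sulfenic acid. H3-O5 forms, while H3-C3 and S6-S9 break. C3-S6 rises to a double bond in the thiocarbonyl product, and S9-O5 drops to a single bond in the sulfenic acid. One product keeps the isobutyl group on S9, and the other keeps the phenyl ring on C3. At the saddle point the reacting atoms form a ring of five atoms. That saddle point and the minima on both sides were optimised at B3LYP-D3(BJ)/def2-SVP in the gas phase, and every other level in this text is a single point on those structures. How high is the barrier at the level of the optimisation? What value does each other level assign to the same saddle point, and how large is each difference from the first value?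

Energies are given in electronic energy at B3LYP-D3(BJ)/def2-SVP in the gas phase and a barrier is counted from the reactant at its lowest located minimum, unless something else is named. For the step as drawn, the calculation finds a barrier of 16.5 kcal/mol at B3LYP-D3(BJ)/def2-SVP in the gas phase, in electronic energy, above the reactant at its lowest located minimum. With the functional of the optimisation kept and the basis set changed, the step has a barrier of 23.6 kcal/mol at B3LYP-D3(BJ)/def2-TZVP//B3LYP-D3(BJ)/def2-SVP in the gas phase, in electronic energy, above the reactant at its lowest located minimum. On the basis set of the optimisation, a second functional gives a barrier of 16.3 kcal/mol at PBE0-D3(BJ)/def2-SVP//B3LYP-D3(BJ)/def2-SVP in the gas phase, in electronic energy, above the reactant at its lowest located minimum. The remaining two levels share a third functional under two further basis sets: the first of them returns a barrier of 23.7 kcal/mol at ωB97X-D/6-311+G(d,p)//B3LYP-D3(BJ)/def2-SVP in the gas phase, in electronic energy, above the reactant at its lowest located minimum, and the second returns a barrier of 27.7 kcal/mol at ωB97X-D/def2-TZVP//B3LYP-D3(BJ)/def2-SVP in the gas phase, in electronic energy, above the reactant at its lowest located minimum.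

Now the reaction energies. The level of the optimisation assigns the step a 13.8 kcal/mol reaction energy at B3LYP-D3(BJ)/def2-SVP in the gas phase, in electronic energy, between the separate, relaxed molecules of the two sides. Its functional under the other basis set assigns a 20.7 kcal/mol reaction energy at B3LYP-D3(BJ)/def2-TZVP//B3LYP-D3(BJ)/def2-SVP in the gas phase, in electronic energy, between the separate, relaxed molecules of the two sides, and the second functional assigns a 16.5 kcal/mol reaction energy at PBE0-D3(BJ)/def2-SVP//B3LYP-D3(BJ)/def2-SVP in the gas phase, in electronic energy, between the separate, relaxed molecules of the two sides. The third functional comes with an 11.2 kcal/mol reaction energy at ωB97X-D/6-311+G(d,p)//B3LYP-D3(BJ)/def2-SVP in the gas phase, in electronic energy, between the separate, relaxed molecules of the two sides under its first basis set and a 20.2 kcal/mol reaction energy at ωB97X-D/def2-TZVP//B3LYP-D3(BJ)/def2-SVP in the gas phase, in electronic energy, between the separate, relaxed molecules of the two sides under its second.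

Each barrier can now be set against the value from the level of the optimisation. In the same order of levels, the differences begin with the change of basis set: with B3LYP-D3(BJ)/def2-SVP as the reference, B3LYP-D3(BJ)/def2-TZVP//B3LYP-D3(BJ)/def2-SVP gives a barrier, counted from the reactant at its lowest located minimum, that is 7.1 kcal/mol higher, in electronic energy in the gas phase. For the second functional, with B3LYP-D3(BJ)/def2-SVP as the reference, PBE0-D3(BJ)/def2-SVP//B3LYP-D3(BJ)/def2-SVP moves the barrier, counted from the reactant at its lowest located minimum, by no more than 0.2 kcal/mol, in electronic energy in the gas phase: the two values count as about the same. For the third functional under its first basis set, with B3LYP-D3(BJ)/def2-SVP as the reference, ωB97X-D/6-311+G(d,p)//B3LYP-D3(BJ)/def2-SVP gives a barrier, counted from the reactant at its lowest located minimum, that is 7.2 kcal/mol higher, in electronic energy in the gas phase. Under its second basis set, with B3LYP-D3(BJ)/def2-SVP as the reference, ωB97X-D/def2-TZVP//B3LYP-D3(BJ)/def2-SVP gives a barrier, counted from the reactant at its lowest located minimum, that is 11.2 kcal/mol higher, in electronic energy in the gas phase.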